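On first sight of the structures the eye goes to the two molecules that must join: `[N-:8]=[N+:3]=[O:6].CC(=O)N[CH:5]=[CH2:9]>>CC(=O)N[C@H:5]1[O:6][N:3]=[N:8][CH2:9]1`. Two new bonds form, N8-C9 and O6-C5. The drawn product holds a ring of five atoms.

The step drawn here, read from left to right, is a 1,3-dipolar cycloaddition of nitrous oxide to an alkene.

Partner A is `[N-:8]=[N+:3]=[O:6]`, which bears N3, O6 and N8, and partner B is `[CH2:9]=[CH:5]NC(C)=O`, which bears C5 and C9.

How high should the climb be? The forecaster judged partner A a weak and reluctant partner. Its pi system was thought to be strongly bound. It should gain little until both new bonds had come a long way, and that alone should make the barrier high. Partner B should help. The acetamido nitrogen should feed its lone pair into the alkene and build electron density on C9. Pairing C9 with the electrophilic N8 should ease the climb. The forecaster reasoned that joining two molecules would add a further penalty in free energy.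

What should the saddle point look like? The forecaster expected N8-C9 to be clearly the shorter of the two new bonds, since that contact should carry the charge transfer. O6-C5 should trail it, since the amide nitrogen should support a cation-like C5 that would need no bond to oxygen yet. The forecaster reasoned that a high barrier would put the transition state centrally on the path.

Now to the energies of the calculation, and to the convention behind them: unless the sentence names something else, read every energy as free energy (harmonic, 1 M) at PBE0-D3(BJ)/def2-TZVP on geometries from B3LYP-D3(BJ)/def2-SVP in the gas phase and every barrier as measured from the separated molecules. The drawn step as a whole comes with a 2.9 kcal/mol reaction energy at PBE0-D3(BJ)/def2-TZVP//B3LYP-D3(BJ)/def2-SVP in the gas phase, in free energy (harmonic, 1 M), between the separate, relaxed molecules of the two sides. The climb has a price and a return: the 36.4 kcal/mol of electronic energy to distort partner A, the 8.5 kcal/mol of electronic energy to distort partner B and the electronic interaction energy of -22.9 kcal/mol between them add up to the barrier of 22.0 kcal/mol in electronic energy above the separated molecules at B3LYP-D3(BJ)/def2-SVP in the gas phase. A continuum medium enters the picture as well: at B3LYP-D3(BJ)/def2-SVP, in electronic energy, the SMD (solvation model based on density) continuum model of acetonitrile in place of the gas phase lowers the barrier, counted from the separated molecules, by 1.9 kcal/mol. Now the barrier itself: the barrier in free energy (harmonic, 1 M) above the separated molecules in the gas phase, always with the saddle point and the minima on both sides as optimised at B3LYP-D3(BJ)/def2-SVP, comes to 32.9 kcal/mol at B3LYP-D3(BJ)/def2-SVP, 30.5 kcal/mol at B3LYP-D3(BJ)/6-31G(d), 36.4 kcal/mol at M06-2X/6-31G(d), 33.7 kcal/mol at PBE0-D3(BJ)/def2-SVP and 35.6 kcal/mol at PBE0-D3(BJ)/def2-TZVP. The blind forecast of 32.0 kcal/mol for the barrier in free energy (harmonic, 1 M) above the separated molecules at PBE0-D3(BJ)/def2-TZVP//B3LYP-D3(BJ)/def2-SVP in the gas phase proved 3.6 kcal/mol too low.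

What kind of path leads up to that saddle point? The path has a single stage. The optimised saddle point has O6-C5 at 2.24 Å at the transition state. The forecast of 2.45 Å for O6-C5 proved 0.21 Å too long. The other new bond stands in the same structure with N8-C9 at 1.93 Å. The forecast of 2.02 Å for N8-C9 proved 0.09 Å too long, which counts as a hit. In the ring of the product come O6-C5 at 1.45 Å at the product end of the path and N8-C9 at 1.47 Å.

Which way do the electrons go? Which pair of frontier orbitals lies closer? The gap from the HOMO of partner A to the LUMO of partner B at B3LYP-D3(BJ)/def2-SVP, 9.0 eV, is larger than the gap from the HOMO of partner B to the LUMO of partner A at B3LYP-D3(BJ)/def2-SVP, 5.8 eV. The charges are IAO charges and the bond orders are of Wiberg's kind, in the IAO basis, at B3LYP-D3(BJ)/def2-SVP. On that count, partner B has given up 0.25 e of charge at the transition state, and partner A has taken up 0.25 e of charge at the transition state.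

How far along the path does the saddle point stand? The computed structure carries an O6-C5 bond order of 0.24 at the transition state and an N8-C9 bond order of 0.49. O6-C5 has made 27% of its change in bond order, and N8-C9 has made 50% of its change in bond order. The two forming bonds have made 38% of their change in bond order on average. The same structure has a synchronicity of 0.70 at the transition state. The blind forecast that the transition state would be central does not hold: this is an early transition state.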